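`O=[N+]([O-])c1ccc(C[CH2:6][C:1](=O)[CH:9]=[N+:7]=[N-:4])cc1`

The bonds to be made and broken, C6-C9, C6-C1 and C9-N7, join labelled atoms of the reaction as drawn: `O=[N+]([O-])c1ccc(C[CH2:6][C:1](=O)[CH:9]=[N+:7]=[N-:4])cc1>>[N:4]#[N:7].O=[N+]([O-])c1ccc(C[CH2:6][CH:9]=[C:1]=O)cc1`. The step drawn here, read from left to right, is a Wolff rearrangement. The reactant is one molecule, a diazo ketone. Its carbonyl carbon C1 bears the oxygen, the methylene carbon C6 and the diazo carbon C9. C9 carries one hydrogen and is bonded to N7, the central nitrogen of the diazo group; N7 bears the formal positive charge and the terminal nitrogen N4 the formal negative charge. Beyond C6, a second methylene group links the chain to a benzene ring, and a nitro group stands para to that chain. One new carbon-carbon bond is needed: C6-C9 forms. Two bonds are lost. C6-C1 breaks, which parts the methylene carbon from the carbonyl carbon, and C9-N7 breaks, which releases N7 and N4 as dinitrogen, a neutral molecule of its own. N7-N4, drawn double in the reactant, is drawn triple in that molecule. In the organic product, a ketene, C1-C9 rises to a double bond; C1 now bears C9 and the oxygen, and C9 bears C6, C1 and its hydrogen. Electronic energies in the gas phase, barriers from the reactant at its lowest located minimum; both levels on geometries from B3LYP-D3(BJ)/def2-SVP. 38.8 kcal/mol at M06-2X/def2-TZVP, 34.9 kcal/mol at ωB97M-V/def2-TZVP: this step's barrier moves by -3.9 kcal/mol between the two. Among the 107 steps of its class computed alike the median move is -4.0 kcal/mol; between -4.3 kcal/mol and -3.7 kcal/mol lie eight of ten: this step lies inside that span. The barrier at ωB97M-V/def2-TZVP of a next step computed alike is estimated by its barrier at M06-2X/def2-TZVP with the class's median added, give or take 0.3 kcal/mol: the sum lay that near in eight of ten or more of the steps counted. If nothing is added, this step's barrier at M06-2X/def2-TZVP is 3.9 kcal/mol off the one at ωB97M-V/def2-TZVP; adding the median gives 34.8 kcal/mol and leaves 0.1 kcal/mol: within the allowance. This step belongs to the 107 steps counted.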